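Look at what sits on the reacting atoms in `C/[CH:3]=[CH:1]\[CH:5]=[CH2:6].C/[N:9]=[CH:8]/C1OCCO1>>C[C@@H:3]1[CH:1]=[CH:5][CH2:6][C@@H:8](C2OCCO2)[N:9]1C`. What does the first molecule carry? C3 bears a methyl group, C6 is a bare methylene end, and the inner carbons C1 and C5 each hold one hydrogen. And the second molecule? N9 bears a methyl group, and C8 bears a five-membered ring with two oxygen atoms in it, attached through the carbon between those oxygens.

What has to change? Read the product and you find a new six-membered ring. C6-C8 forms, and C3-N9 forms. C8-N9 drops to a single bond. C1-C3 drops to a single bond, C6-C5 drops to a single bond, and C5-C1 rises to a double bond. As drawn, from left to right, this step is a hetero-Diels-Alder reaction of a diene with a heterodienophile.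

The saddle point of this step was optimised at B3LYP-D3(BJ)/def2-SVP, and so were the minima on both sides. Every other level you meet here is a single point on those geometries. At the saddle point the reacting atoms form a ring of six atoms, and its shape is endo. How high is the barrier? And how far does that number differ from level to level?

Energies are given in electronic energy at B3LYP-D3(BJ)/def2-SVP in the gas phase and a barrier is counted from the separated molecules, unless something else is named.

Take the shifts before the barriers. The same basis set comes first: in electronic energy in the gas phase, the change from B3LYP-D3(BJ)/def2-SVP to PBE0-D3(BJ)/def2-SVP//B3LYP-D3(BJ)/def2-SVP lowers the barrier, counted from the separated molecules, by 1.2 kcal/mol. Now take the three levels on the other basis set, one functional after another. For the first of them, in electronic energy in the gas phase, the change from B3LYP-D3(BJ)/def2-SVP to M06-2X/def2-TZVP//B3LYP-D3(BJ)/def2-SVP raises the barrier, counted from the separated molecules, by 7.3 kcal/mol. For the second, in electronic energy in the gas phase, the change from B3LYP-D3(BJ)/def2-SVP to ωB97X-D/def2-TZVP//B3LYP-D3(BJ)/def2-SVP raises the barrier, counted from the separated molecules, by 9.2 kcal/mol. For the third, in electronic energy in the gas phase, the change from B3LYP-D3(BJ)/def2-SVP to ωB97M-V/def2-TZVP//B3LYP-D3(BJ)/def2-SVP raises the barrier, counted from the separated molecules, by 8.1 kcal/mol.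

So what are the barriers themselves? Begin at the level of the geometry, where the calculation gives a 25.4 kcal/mol barrier at B3LYP-D3(BJ)/def2-SVP in the gas phase, in electronic energy, above the separated molecules. Next you read a 24.2 kcal/mol barrier at PBE0-D3(BJ)/def2-SVP//B3LYP-D3(BJ)/def2-SVP in the gas phase, in electronic energy, above the separated molecules. Then stands a 32.7 kcal/mol barrier at M06-2X/def2-TZVP//B3LYP-D3(BJ)/def2-SVP in the gas phase, in electronic energy, above the separated molecules. After that you have a 34.6 kcal/mol barrier at ωB97X-D/def2-TZVP//B3LYP-D3(BJ)/def2-SVP in the gas phase, in electronic energy, above the separated molecules. The list closes with a 33.5 kcal/mol barrier at ωB97M-V/def2-TZVP//B3LYP-D3(BJ)/def2-SVP in the gas phase, in electronic energy, above the separated molecules.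

Now the two ends of the step: what separates the reactants from the product? Take the levels in the same order. You begin with a -35.9 kcal/mol reaction energy at B3LYP-D3(BJ)/def2-SVP in the gas phase, in electronic energy, between the separate, relaxed molecules of the two sides. Next you find a -45.4 kcal/mol reaction energy at PBE0-D3(BJ)/def2-SVP//B3LYP-D3(BJ)/def2-SVP in the gas phase, in electronic energy, between the separate, relaxed molecules of the two sides. Then the calculation has a -34.3 kcal/mol reaction energy at M06-2X/def2-TZVP//B3LYP-D3(BJ)/def2-SVP in the gas phase, in electronic energy, between the separate, relaxed molecules of the two sides. After that stands a -34.2 kcal/mol reaction energy at ωB97X-D/def2-TZVP//B3LYP-D3(BJ)/def2-SVP in the gas phase, in electronic energy, between the separate, relaxed molecules of the two sides. The list closes with a -35.5 kcal/mol reaction energy at ωB97M-V/def2-TZVP//B3LYP-D3(BJ)/def2-SVP in the gas phase, in electronic energy, between the separate, relaxed molecules of the two sides.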